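The forecaster thought of a ring on seeing `CC[C@@H:4](C(=O)OC)[CH2:1][O:5][C:9](SC)=[S:6]>>CC[C:4](C(=O)OC)=[CH2:1].CS[C:9](=[O:5])[SH:6]`. As drawn, from left to right, this step is a Chugaev elimination. As drawn, C4 carries the ethyl group, the ester group and H4, and C1 is the methylene carbon joined to O5. O5 is bonded to C9, which also bears the methylthio group and the sulfur S6. H4-S6 forms, while H4-C4 and C1-O5 break. C4-C1 rises to a double bond, O5-C9 rises to a double bond, and C9-S6 drops to a single bond.

The forecaster pictured S6 reaching over to H4 as C1-O5 cleaved. Six atoms would lie in that ring: C4, H4, S6, C9, O5 and C1. The forecaster reasoned that the ester group on C4 would aid the loss of H4 and conjugate with the new alkene. The forecaster also thought that the ethyl group on C4 would favour the loosening of the carbon-oxygen bond. Against these aids the forecaster judged sulfur a soft and rather weak base for hydrogen. From this balance the forecaster inferred a figure for the barrier. The forecaster pictured H4 roughly midway in its transfer and assigned a length each to H4-C4 and H4-S6. The forecaster concluded that the transition state would sit around the middle of the path.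

The calculation can now speak to these questions, and the overall form of the path is the place to begin. The path has a single stage. Unless something else is named, an energy here is a free energy (low modes after Grimme, 1 M) at ωB97X-D/def2-TZVP on geometries from B3LYP-D3(BJ)/def2-SVP in the gas phase and a barrier is counted from the minimum at the reactant end of the path. From `CC[C@H](COC(=S)SC)C(=O)OC` to the saddle point, the calculation gives a 35.2 kcal/mol barrier at ωB97X-D/def2-TZVP//B3LYP-D3(BJ)/def2-SVP in the gas phase, in free energy (low modes after Grimme, 1 M), above the minimum at the reactant end of the path. The blind forecast of 33.0 kcal/mol for the barrier in free energy (low modes after Grimme, 1 M) above the minimum at the reactant end of the path at ωB97X-D/def2-TZVP//B3LYP-D3(BJ)/def2-SVP in the gas phase turned out 2.2 kcal/mol too low. Across the whole step stands a -0.7 kcal/mol reaction energy at ωB97X-D/def2-TZVP//B3LYP-D3(BJ)/def2-SVP in the gas phase, in free energy (low modes after Grimme, 1 M), between the minima at the two ends of the path.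

The hydrogen in transit is the next concern. The bond to carbon starts from an H4-C4 distance of 1.10 Å at the reactant end of the path and reaches an H4-C4 distance of 1.29 Å at the transition state. The forecast of 1.40 Å for H4-C4 turned out 0.11 Å too long. On the sulfur side, the path ends with an H4-S6 distance of 1.35 Å at the product end of the path and passes through an H4-S6 distance of 1.71 Å at the transition state. The forecast of 1.65 Å for H4-S6 turned out 0.06 Å too short, which counts as a hit. Along the path H4-C4 and H4-S6 change together. The remaining drawn cleavage starts from a C1-O5 distance of 1.44 Å at the reactant end of the path and reaches a C1-O5 distance of 1.96 Å at the transition state.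

Lengths alone leave open how far each bond has travelled, and bond orders address that question. The bond orders are of Wiberg's kind, in the IAO basis and the charges are IAO charges, at B3LYP-D3(BJ)/def2-SVP. The saddle point carries an H4-S6 bond order of 0.40 at the transition state, an H4-C4 bond order of 0.49 and a C1-O5 bond order of 0.39. The other ring bonds stand at a C4-C1 bond order of 1.28, an O5-C9 bond order of 1.49 and a C9-S6 bond order of 1.28. The two heteroatoms of the ring can be followed by charge as well. The path starts with O5 with a charge of -0.29 e at the reactant end of the path and reaches the saddle point with O5 with a charge of -0.39 e at the transition state. For sulfur, the pair is S6 with a charge of -0.20 e at the reactant end of the path and S6 with a charge of -0.16 e at the transition state.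

Position along the path is the remaining question. H4-S6 has covered 41% of the way to its product bond order; H4-C4 has covered 47% of the way to its product bond order; C1-O5 has covered 57% of the way to its product bond order. The three forming and breaking bonds have made 48% of their change in bond order on average, with a synchronicity of 0.91 at the transition state. The blind forecast that the transition state would be central holds: the saddle point is central.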